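Question: for the step `[H]/[N:9]=[CH:5]/O.[H]/N=C\[CH2:6][CH:3]=[C:8]=C>>[H]/N=C\[CH:6]=[CH:3]\[C:8](=C)[CH:5](O)[NH2:9]`, which bonds change between which atoms, and what is its barrier in two kinds of calculation on one set of geometries?

C5 in `[H]/[N:9]=[CH:5]/O` carries a hydroxyl group and one hydrogen and stands in a double bond to N9, which carries one hydrogen of its own. In `[H]/N=C\[CH2:6][CH:3]=[C:8]=C`, C6 is a methylene carbon with two hydrogens, H6 among them, and it is bonded to an imine carbon and to C3. C3 bears one hydrogen and belongs to the allene unit. C8 is the middle carbon of that allene, double-bonded to C3 and to a terminal methylene group, with no hydrogen on it. What is called its class here: steps of two public data sets, computed anew, whose bonds form, break and change in order between the same elements and in the same pattern as this one's.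

Two bonds form in this step. C5-C8 forms, joining the hydroxyl-bearing carbon to the middle carbon of the allene. N9-H6 forms and C6-H6 breaks: H6 passes from C6 to N9. Three further bonds change order. C8-C3 drops to a single bond, C3-C6 rises to a double bond, and C5-N9 drops to a single bond. At the saddle point the reacting atoms form a ring of six atoms: C5, C8, C3, C6, H6 and N9. As drawn, the imine group on C6, the hydroxyl group on C5 and the terminal methylene group on C8 stay as they are.

In the product `[H]/N=C\[CH:6]=[CH:3]\[C:8](=C)[CH:5](O)[NH2:9]`, C5 bears the hydroxyl group, one hydrogen, C8 and an amino group at N9, whose nitrogen now carries two hydrogens. C8 bears C5, C3 and its methylene group, and C6 bears one hydrogen and the imine group.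

The geometries come from B3LYP-D3(BJ)/def2-SVP; the barriers, electronic energies in the gas phase, count from the separated molecules. -6.0 kcal/mol: by so much this step's barrier moves from B3LYP/def2-SVP, 31.8 kcal/mol, to B3LYP-D3(BJ)/def2-SVP, 25.8 kcal/mol. That move has a median of -6.9 kcal/mol in its class (52 steps computed alike) and runs from -8.7 kcal/mol to -5.7 kcal/mol in eight of ten: this step lies inside that span. The barrier at B3LYP/def2-SVP with the class's median added came within 1.8 kcal/mol of the barrier at B3LYP-D3(BJ)/def2-SVP in eight of ten or more of these steps: allow for as much on a next step of the class. For this step the sum is 24.9 kcal/mol and the barrier at B3LYP-D3(BJ)/def2-SVP 25.8 kcal/mol: 0.9 kcal/mol apart, within the allowance; taken as it is, the barrier at B3LYP/def2-SVP misses that at B3LYP-D3(BJ)/def2-SVP by 6.0 kcal/mol; this step is itself among the 52 steps counted.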